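Let us begin with what the forecaster could see, and what not. It could see the structures, the bonds that change, the method and the question; it saw no number from the calculation. On the board we have `O=[C:9]1[O:8][CH2:6][CH2:1]1`, a ring of four atoms: C9, O8, C6 and C1, with a carbonyl oxygen outside the ring on C9. On the right we have `[O:8]=[CH2:6]` and `O=[C:9]=[CH2:1]`. Reading from one side to the other, C1-C6 breaks and C9-O8 breaks. Those two bonds lie opposite each other in the ring, so the ring comes apart into two pieces. C6-O8 rises to a double bond in one fragment, and C9-C1 rises to a double bond in the other. No new bond forms between atoms that were apart.

Now the forecaster's reasoning. The forecaster reasoned that two sigma bonds would be traded for two pi bonds, and that the cumulene fragment would be a costly product. It expected the step to be uphill in energy on that account. The forecaster concluded that the barrier should be high, and that the transition state should lie late on the path. On the geometry, the forecaster thought that the acyl carbon-oxygen bond would be the easier one to cleave, with the outer carbonyl oxygen expected to take up electron density. The forecaster held that both bonds should be long at a late saddle point. It expected the carbon-carbon bond to be the longer of the two, since a carbon-carbon bond would have to stretch further for the same degree of cleavage.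

We turn to the calculation, and we start with the geometry. In the ring we have C1-C6 at 1.54 Å at the reactant end of the path and C9-O8 at 1.37 Å. The reacting atoms still form a ring of four atoms at the saddle point, and there the calculation gives lengths of 2.20 Å for C1-C6 and 1.85 Å for C9-O8 at the transition state. The saddle point carries a single imaginary frequency of 545i cm-1, and we can ask how the two stretches share in that motion: C9-O8 makes up 60% of the stretching of the two breaking bonds in the imaginary mode.

How far has each bond gone? One convention before we answer: the charges are IAO charges and the bond orders are of Wiberg's kind, in the IAO basis. The calculation then tells us that C1-C6 stands at 62% of its change in bond order at the transition state, and that C9-O8 stands at 64% of its change in bond order. For the pair, at the transition state, C9-O8 and C1-C6 are about equally far along, and the calculation assigns a synchronicity of 0.98 at the transition state. The two bonds that stay in the fragments show a bond order of 1.37 for C9-C1 at the transition state and a bond order of 1.45 for C6-O8. As for the form of the path, the path has a single stage.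

The charges are the next thing to write on the board. In the ring the calculation gives C1 with a charge of -0.33 e at the reactant end of the path and C6 with a charge of -0.04 e. At the saddle point it gives C1 with a charge of -0.46 e at the transition state and C6 with a charge of 0.11 e.

Now we need energies, and again a convention comes in front of them: energies are given in electronic energy at B3LYP-D3(BJ)/def2-SVP in the gas phase, unless something else is named, and a barrier is counted from the minimum at the reactant end of the path. The calculation gives a barrier of 56.8 kcal/mol in electronic energy above the minimum at the reactant end of the path at B3LYP-D3(BJ)/def2-SVP in the gas phase. Across the whole step it gives a reaction energy of 29.3 kcal/mol in electronic energy between the minima at the two ends of the path at B3LYP-D3(BJ)/def2-SVP in the gas phase.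

That leaves the guesses, which we take one by one. On the height of the climb: the blind forecast of 56.0 kcal/mol for the barrier in electronic energy above the minimum at the reactant end of the path at B3LYP-D3(BJ)/def2-SVP in the gas phase came out 0.8 kcal/mol too low, which counts as a hit. On where the saddle point lies: the blind forecast that the transition state would be late holds: the saddle point is late. On the carbon-carbon distance: the blind forecast of 2.20 Å for C1-C6 at the transition state came out exactly right, which counts as a hit. On the acyl carbon-oxygen distance: the forecast of 2.05 Å for C9-O8 came out 0.20 Å too long.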